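In `C/[N:1]=[C:4](\C)[CH-:6][N+:5]#[C:9]C(F)F>>C[n:1]1[c:4](C)[cH:6][n:5][c:9]1C(F)F`, the one bond to be made is C9-N1, and no bond has to be broken. The step drawn here, read from left to right, is a ring closure of a C-imidoyl nitrile ylide to an imidazole. The reactant `C/[N:1]=[C:4](\C)[CH-:6][N+:5]#[C:9]C(F)F` is an open chain of five atoms, N1, C4, C6, N5 and C9, and holds no ring. N1 bears a methyl group and is joined to C4 by a double bond. C4 bears the second methyl group and has a single bond to C6. C6 carries one hydrogen and the formal negative charge. N5 carries the formal positive charge, has a single bond to C6 and a triple bond to C9, and bears no further group. C9 bears the difluoromethyl group, which has one hydrogen and two fluorine atoms on its carbon. The molecule as a whole is neutral, and its two formal charges stand on neighbouring atoms. N1 and C9 are the two ends of the chain, so a bond between them closes a ring of five atoms. Three further bonds change as drawn, with the product written in localised bonds. The triple bond C9-N5 drops to a double bond, the double bond C4-N1 drops to a single bond, and C6-C4 rises to a double bond. In the product `C[c:4]1[cH:6][n:5][c:9](C(F)F)[n:1]1C`, an imidazole, the ring of N1, C4, C6, N5 and C9 is new. N1 now has single bonds to C4, to C9 and to its methyl group, C9 has the difluoromethyl group as its substituent on the ring, and neither C6 nor N5 carries a formal charge. Both barriers count from the reactant at its lowest located minimum, at B3LYP-D3(BJ)/def2-SVP, with geometries and harmonic frequencies of that level, as an ideal gas at 298.15 K and 1 atm; in this class one molecule passes through the saddle point. Added here are the changes in zero-point energy and thermal enthalpy and the entropy term, which is minus the temperature times the change in entropy. The barrier goes from 2.4 kcal/mol in electronic energy to 3.7 kcal/mol in free energy: by +1.3 kcal/mol. One molecule keeps its translation and nearly all its rotation: the entropy term alone comes to +1.9 kcal/mol. 43 reactions of the class are counted: their median correction is +0.7 kcal/mol, and four of five run from +0.2 kcal/mol to +1.1 kcal/mol; here it lies over that range. A margin of 0.5 kcal/mol around the electronic barrier plus 0.7 kcal/mol took in at least four in five of these reactions: keep it for a further reaction. 2.4 kcal/mol plus 0.7 kcal/mol makes 3.1 kcal/mol; computed: 3.7 kcal/mol; the gap, 0.6 kcal/mol, lies outside the margin.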